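Which bonds have to be made here, and which have to be broken? You can read them off the reaction as drawn: `Cl[C:3]#[N+:5][O-:4].CC[C:1]#[C:8]C(=O)OC>>CC[c:1]1[c:3](Cl)[n:5][o:4][c:8]1C(=O)OC`. The step drawn here, read from left to right, is a 1,3-dipolar cycloaddition of a nitrile oxide to an alkyne. Two bonds have to be made, C3-C1 and O4-C8, and you will find none that breaks outright. What are the two molecules on the left? One is the nitrile oxide: a chlorine atom on C3, a triple bond from C3 to N5, and then O4 on N5, with a formal positive charge on N5 and a formal negative charge on O4. The other is the alkyne, with its triple bond between C1 and C8. What sits at those two carbons? C1 bears an ethyl group, and C8 bears a methyl ester group. And on the right? You have one molecule, a five-membered ring of three carbons, one nitrogen and one oxygen, and it carries no formal charges. What has become of the two triple bonds? In a drawing with localised bonds, C3-N5 drops to a double bond, and C1-C8 drops to a double bond.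

Reaction energies are differences between the separate, relaxed molecules of the two sides; all energies are electronic energies in the gas phase; the geometries come from B3LYP-D3(BJ)/def2-SVP and stay the same at both levels. This step's reaction energy reads -85.0 kcal/mol at B3LYP/def2-SVP and -92.4 kcal/mol at B3LYP-D3(BJ)/def2-SVP, a shift of -7.4 kcal/mol. Among the 231 steps counted for this class, the shift has its median at -7.0 kcal/mol; -8.5 kcal/mol to -5.4 kcal/mol holds eight of ten; this step is among those counted and lies inside that span. For a further step in this class, the reaction energy at B3LYP-D3(BJ)/def2-SVP is estimated as the one at B3LYP/def2-SVP less 7.0 kcal/mol; the margin is 1.6 kcal/mol (how far the span above reaches from its median); that margin is on the change of level alone. Worked on this step, -85.0 kcal/mol less 7.0 kcal/mol makes -92.0 kcal/mol, against -92.4 kcal/mol at B3LYP-D3(BJ)/def2-SVP; the difference, 0.4 kcal/mol, is inside the margin.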